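Exam question: follow the reaction `C1CC1[N+:6](=[CH2:4])[O-:9].Clc1cccc([C:3]#[CH:5])c1>>Clc1cccc([C:3]2=[CH:5][CH2:4][N:6](C3CC3)[O:9]2)c1` from its reactant end to its product end, and say how high its barrier stands and how its bonds change.

Two bonds have to be made, C4-C5 and O9-C3, and no pair of atoms bonded on the left comes apart on the right. The step drawn here, read from left to right, is a 1,3-dipolar cycloaddition of a nitrone to an alkyne. Bond orders are Wiberg bond orders in the IAO basis. As drawn, C4-N6 drops to a single bond and C5-C3 drops to a double bond.

The nitrone `[CH2:4]=[N+:6]([O-:9])C1CC1` has N6 at its centre. N6 carries the cyclopropyl ring and a formal positive charge, O9 carries a formal negative charge, and C4 is a methylene end. The alkyne `[CH:5]#[C:3]c1cccc(Cl)c1` has its triple bond between C3 and C5. C3 bears the chlorophenyl group and C5 bears one hydrogen. The new bonds tie C4 to C5 and O9 to C3, so a ring closes. The product `Clc1cccc([C:3]2=[CH:5][CH2:4][N:6](C3CC3)[O:9]2)c1` holds a five-membered ring. Its ring atoms are O9, C3, C5, C4 and N6, in that order around the ring. There O9 stands between N6 and C3, and C4 stands between N6 and C5, while N6 and O9 are neutral as drawn.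

What follows is electronic energy at B3LYP-D3(BJ)/def2-SVP in the gas phase, with each barrier counted from the complex of the two partners, wherever nothing else is named. The bonds to look at are C4-C5 and O9-C3. 2% into the stretch of the path in which the bonds change, the electronic energy at B3LYP-D3(BJ)/def2-SVP in the gas phase stands at 6.5 kcal/mol above the complex of the two partners; C4-C5 is 2.61 Å long (bond order 0.07), O9-C3 is 2.60 Å long (0.05).

Where does the transition state lie for the pair C4-C5 and O9-C3? The transition state is reached at 35% of the stretch of the path in which the bonds change.

How high is the barrier to closing C4-C5 and O9-C3? The calculation gives a 13.9 kcal/mol barrier above the complex of the two partners, in electronic energy at B3LYP-D3(BJ)/def2-SVP in the gas phase. Beside it stands a 17.8 kcal/mol barrier above the complex of the two partners, in electronic energy at ωB97M-V/def2-TZVP//B3LYP-D3(BJ)/def2-SVP in the gas phase.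

How far have C4-C5 and O9-C3 come at that point? At the transition state the two forming bonds stand, on average, at 30% of their change in bond order; under 40% counts as early and over 60% as late, so it is early; the per cent of the stretch measures something else, the place on the way.

Which of the two, C4-C5 or O9-C3, has come further there? At the transition state, O9-C3 is less advanced than C4-C5.

And do C4-C5 and O9-C3 change together or one after the other? Along the path O9-C3 lags behind C4-C5. Along the path the bonds change in one stage.

Look once more at C4-C5 and O9-C3. 97% into the stretch of the path in which the bonds change, the electronic energy at B3LYP-D3(BJ)/def2-SVP in the gas phase stands at 27.4 kcal/mol below the complex of the two partners; C4-C5 is 1.53 Å long (bond order 0.99), O9-C3 is 1.49 Å long (0.93). From the point at 97% of that stretch the energy has 13.9 kcal/mol yet to fall to the minimum at the product end of the path. The calculation finds a -41.3 kcal/mol reaction energy between the minima at the two ends of the path, in electronic energy at B3LYP-D3(BJ)/def2-SVP in the gas phase.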